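A: The reaction as drawn is `c1c(NC(=O)O/N=C2/[C@H](NC(CC)=O)[C@H]([C@@H]([C@@H](CO)O2)O)[OH:1])cccc1.CN(c1cc[n+:9](cc1)[C:6](C)=O)C.O=C([O-:4])C>>[C@@H]1([O:1][C:6](=O)C)[C@H](/C(=N/OC(Nc2ccccc2)=O)O[C@@H]([C@H]1O)CO)NC(CC)=O.O=C(C)[OH:4].c1[n:9]ccc(N(C)C)c1`. The substrate has a six-membered ring holding one ring oxygen. O1 is a hydroxyl oxygen on that ring and carries H1. Its ring carbon has two ring neighbours: the carbon bearing the amide nitrogen of the propanoyl group, and a carbon with a second hydroxyl group.

B: And at the acetyl group?

A: C6 is the carbonyl carbon, with a methyl group and the carbonyl oxygen on it, and it is bonded to N9, the ring nitrogen with the formal positive charge. A dimethylamino group stands on the ring carbon para to N9. In the acetate, O4 bears the formal negative charge.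

B: What do the products demand?

A: O1-C6 forms, C6-N9 breaks, H1-O4 forms and O1-H1 breaks. All three products carry no formal charge. The second ring hydroxyl and the hydroxymethyl group stay as drawn. The step is an acyl transfer from an acyl pyridinium ion to an alcohol, with a carboxylate taking the proton. Throughout, GFN2-xTB provided the bond orders, of Wiberg's kind.

B: Then my questions on the transition state. How far is O1 from C6 there, is H1 nearer to O1 or to O4, and how much has C6-N9 stretched?

A: The optimised structure shows lengths of 2.25 Å for O1-C6 and 1.25 Å for H1-O4 and 1.49 Å for C6-N9 and 1.17 Å for O1-H1 in the transition state.

B: And the bonds that break, on the reactant side?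

A: The computation finds C6-N9 of length 1.46 Å at the reactant end of the path and O1-H1 measuring 1.00 Å at the path's start.

B: The bonds that form, on the product side?

A: The optimised geometry there has an O1-C6 distance of 1.35 Å at the end of the path and H1-O4 measuring 1.01 Å in the path's last minimum.

B: How far has each bond changed at the saddle point, judged by bond order?

A: At C6 there are an O1-C6 bond order of 0.15 at the transition state and a C6-N9 bond order of 0.89. At H1 there are an H1-O4 bond order of 0.38 and an O1-H1 bond order of 0.45.

B: How large is the barrier, and what is the reaction energy?

A: For the energies, counting starts at the reactant-side minimum, in gas-phase electronic energy; at the start of the path the molecules form a single complex. Behind both geometries and energies stands OrbMol v2 (a neural network potential). The potential aims to copy ωB97M-V/def2-TZVPD. A small network taught on related steps at the potential's target DFT level corrected the electronic energies. The calculation gives a barrier of 13.4 kcal/mol. The step comes with a reaction energy of -22.1 kcal/mol from one end of the path to the other, where the products stay together as one complex. The barrier starts from one conformer and arrangement of the partners, and a lower one is not ruled out. The electronic energies hold no zero-point energy, and a hydrogen moves in this step. The drawing leaves out a hydrogen bond from the former H1 to N9, present at the end. A hydrogen bond that is not drawn joins a hydroxyl hydrogen that stays on its atom to an oxygen (two bonds from O4) at all three points. At the end of this path the pyridine has left the carbon; a shallow tetrahedral adduct on the way is not ruled out at the reference level.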